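`C=[CH:1]C.N[O:5][CH:7]=O`

Four bonds change in this step: C1-C7 forms, H1-O5 forms, C1-H1 breaks and C7-O5 breaks. The whole reaction is `C=[CH:1]C.N[O:5][CH:7]=O>>C=[C:1](C)[CH:7]=O.N[OH:5]`. In `C=[CH:1]C` the atom C1 is the inner alkene carbon; it bears a methyl group and the hydrogen H1. In `N[O:5][CH:7]=O` the oxygen O5 links an amino group to the formyl carbon C7. The formyl group passes from O5 to C1, and H1 passes from C1 to O5. The products are `C=[C:1](C)[CH:7]=O`, in which C1 now bears the formyl group, and `N[OH:5]`, in which O5 now bears the former H1. At the saddle point the reacting atoms C1, H1, O5 and C7 form a ring of four atoms.

The saddle point and the minima on both sides were optimised at B3LYP-D3(BJ)/def2-SVP in the gas phase. The other levels are single points on those geometries. How high is the barrier of this exchange? How far does the number differ when another level is applied to the same set of structures? An energy needs its convention, and what follows is electronic energy at B3LYP-D3(BJ)/def2-SVP in the gas phase wherever nothing else is named, with each barrier counted from the separated molecules.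

The shifts come ahead of the barriers themselves, each counted from the level of the geometries. For the second level, going from B3LYP-D3(BJ)/def2-SVP to B3LYP/def2-SVP//B3LYP-D3(BJ)/def2-SVP, in electronic energy in the gas phase, raises the barrier, counted from the separated molecules, by 4.8 kcal/mol. For the third level, going from B3LYP-D3(BJ)/def2-SVP to M06-2X/def2-TZVP//B3LYP-D3(BJ)/def2-SVP, in electronic energy in the gas phase, raises the barrier, counted from the separated molecules, by 7.0 kcal/mol.

The barriers can now be set side by side in the same order of levels: on the geometries optimised at B3LYP-D3(BJ)/def2-SVP, the saddle point's and those of the minima on both sides, the barrier in electronic energy above the separated molecules in the gas phase comes to 64.1 kcal/mol at B3LYP-D3(BJ)/def2-SVP, 68.9 kcal/mol at B3LYP/def2-SVP and 71.1 kcal/mol at M06-2X/def2-TZVP.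

What does the exchange cost or return between the two sides? At the level of the geometries, the calculation finds a 9.0 kcal/mol reaction energy in electronic energy between the separate, relaxed molecules of the two sides at B3LYP-D3(BJ)/def2-SVP in the gas phase. The single points that come next yield a 10.1 kcal/mol reaction energy in electronic energy between the separate, relaxed molecules of the two sides at B3LYP/def2-SVP//B3LYP-D3(BJ)/def2-SVP in the gas phase. The remaining level has a 7.1 kcal/mol reaction energy in electronic energy between the separate, relaxed molecules of the two sides at M06-2X/def2-TZVP//B3LYP-D3(BJ)/def2-SVP in the gas phase.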